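The reactant end holds two partners. One is the sulfine `FC(F)(F)c1ccc(/[CH:5]=[S+:6]/[O-:4])cc1`, the other is the alkyne `C[C:7]#[C:2]Br`. The ring drawn from them is `C[C:7]1=[C:2](Br)[C@@H:5](c2ccc(C(F)(F)F)cc2)[S:6][O:4]1`.

As drawn, from left to right, this step is a 1,3-dipolar cycloaddition of a sulfine (a thiocarbonyl oxide) to an alkyne.

Start with the sulfine. C5 carries one hydrogen and a benzene ring with the trifluoromethyl group at the para position. C5 is double-bonded to S6, and S6 holds O4. O4 is drawn with the negative charge and S6 with the positive one. The chain C5, S6, O4 is the working end of this molecule. On the alkyne, C2 carries the bromine, C7 carries the methyl group, and a triple bond joins the two carbons.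

Now read the product ring. It has five atoms: C5, S6, O4, C7 and C2. Two bonds form, C5-C2 and O4-C7, so the bromine-bearing carbon is joined to C5 and the methyl-bearing carbon to O4. C5-S6 drops to a single bond, and C2-C7 drops to a double bond. C5 now carries four different groups.

From a calculation I want two plain things: where on the path the top lies, and what the climb costs. What follows is electronic energy at B3LYP-D3(BJ)/def2-SVP in the gas phase wherever nothing else is named, with each barrier counted from the complex of the two partners. Charges are IAO charges and bond orders are Wiberg bond orders in the IAO basis.

Take C5-C2 and O4-C7 as the two distances to watch: at 3% of the stretch of the path in which the bonds change the electronic energy at B3LYP-D3(BJ)/def2-SVP in the gas phase is 10.0 kcal/mol above the complex of the two partners, with C5-C2 at 2.67 Å (bond order 0.06), O4-C7 at 2.53 Å (0.06).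

Where does the transition state lie? The transition state comes at 36% of the stretch of the path in which the bonds change. Judged by how far the bond changes have come, the transition state is early.

And how high is the climb? It comes out as a barrier in electronic energy above the complex of the two partners at B3LYP-D3(BJ)/def2-SVP in the gas phase that comes to 17.3 kcal/mol. Beside that figure stands a barrier in electronic energy above the complex of the two partners at ωB97M-V/def2-TZVP//B3LYP-D3(BJ)/def2-SVP in the gas phase that comes to 23.9 kcal/mol.

Now the two new bonds. Where does each one reach the middle of its change? C5-C2 reaches half of its change at 49% of the stretch of the path in which the bonds change, and O4-C7 reaches half of its change at 57% of that stretch.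

Does the path stop at an intermediate on the way? The path runs in one stage.

Look again at C5-C2 and O4-C7: at 77% of the stretch of the path in which the bonds change the electronic energy at B3LYP-D3(BJ)/def2-SVP in the gas phase is 14.4 kcal/mol below the complex of the two partners, with C5-C2 at 1.76 Å (bond order 0.85), O4-C7 at 1.71 Å (0.79).

The point at 77% of that stretch is not the path's end: its energy stands 44.1 kcal/mol above the minimum at the product end of the path. For the whole step the calculation finds a -58.5 kcal/mol reaction energy in electronic energy between the minima at the two ends of the path at B3LYP-D3(BJ)/def2-SVP in the gas phase. Oxidised sulfur needs a larger basis than def2-SVP. This step's reaction energy is better taken from ωB97M-V/def2-TZVP, which on the same geometries gives -52.8 kcal/mol.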